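One saddle point, several numbers: what do people mean by the barrier of this step?

Start with the bonds to be made and broken, and read them off the drawn reaction, `C[Si](C)(C)[C@H:7]([CH2:3][CH:5]=[CH2:6])[C:9](Cl)=[CH2:4]>>C[Si](C)(C)/[CH:7]=[C:9](/Cl)[CH2:4][CH2:6][CH:5]=[CH2:3]`: C6-C4 forms and C3-C7 breaks. Walk along the reactant and you see how these two belong together. C5 is double-bonded to the methylene end C6 and single-bonded to the methylene C3. C3 is attached to C7, which carries the trimethylsilyl group. C7 is attached to C9, which bears the chlorine and is double-bonded to the methylene end C4. So C6 and C4 are the two ends of one chain, and C3-C7 is the link in its middle. In the same step, C5-C3 rises to a double bond and C7-C9 rises to a double bond, while C6-C5 drops to a single bond and C9-C4 drops to a single bond. In the product, C3 is a methylene end, and C7 and C9 keep the silyl group and the chlorine.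

As drawn, from left to right, this step is a Cope rearrangement.

At the transition state the reacting atoms form a ring of six atoms, and its shape is a boat.

Now to your question, which is really three. How high does the saddle point stand? From which minimum is that height counted? And what happens to the height when the same geometries are treated at other levels of theory?

Unless the sentence names something else, read every energy as electronic energy at ωB97M-V/def2-TZVP on geometries from B3LYP-D3(BJ)/def2-SVP in the gas phase and every barrier as measured from the reactant at its lowest located minimum.

On that footing, the saddle point has a barrier of 42.5 kcal/mol at ωB97M-V/def2-TZVP//B3LYP-D3(BJ)/def2-SVP in the gas phase, in electronic energy, above the reactant at its lowest located minimum.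

There is a second starting point as well: the path of this step has a minimum at its reactant end, and the count can begin there. The same saddle point then carries a barrier of 41.7 kcal/mol at ωB97M-V/def2-TZVP//B3LYP-D3(BJ)/def2-SVP in the gas phase, in electronic energy, above the minimum at the reactant end of the path.

Next comes the level of theory. The geometries stay as they are, and only the energy evaluated on them changes. With the saddle point and the minima on both sides kept as optimised at B3LYP-D3(BJ)/def2-SVP, the barrier in electronic energy above the reactant at its lowest located minimum in the gas phase comes to 37.2 kcal/mol at B3LYP-D3(BJ)/def2-SVP, 40.7 kcal/mol at M06-2X/6-311+G(d,p), 37.5 kcal/mol at PBE0-D3(BJ)/def2-TZVP, 42.6 kcal/mol at ωB97X-D/6-311+G(d,p) and 42.5 kcal/mol at ωB97M-V/def2-TZVP.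

Each of these values can be set against the level that produced the geometries. In electronic energy in the gas phase, the change from B3LYP-D3(BJ)/def2-SVP to M06-2X/6-311+G(d,p)//B3LYP-D3(BJ)/def2-SVP raises the barrier, counted from the reactant at its lowest located minimum, by 3.5 kcal/mol. Next, in electronic energy in the gas phase, the change from B3LYP-D3(BJ)/def2-SVP to PBE0-D3(BJ)/def2-TZVP//B3LYP-D3(BJ)/def2-SVP moves the barrier, counted from the reactant at its lowest located minimum, by 0.3 kcal/mol: the two values count as about the same. Finally, in electronic energy in the gas phase, the change from B3LYP-D3(BJ)/def2-SVP to ωB97X-D/6-311+G(d,p)//B3LYP-D3(BJ)/def2-SVP raises the barrier, counted from the reactant at its lowest located minimum, by 5.4 kcal/mol.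

And where does the step lead? The path ends with a reaction energy of -1.1 kcal/mol at B3LYP-D3(BJ)/def2-SVP in the gas phase, in electronic energy, between the minima at the two ends of the path. It also carries a reaction energy of -0.8 kcal/mol at ωB97M-V/def2-TZVP//B3LYP-D3(BJ)/def2-SVP in the gas phase, in electronic energy, between the minima at the two ends of the path.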